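`C[n:7]1[n:5][n:6][c:4](-c2ccc(-c3ccc(Cl)cc3)o2)[n:9]1`

The two bonds that have to be broken are C4-N6 and N7-N5, and both stand in the ring on the left of `C[n:7]1[n:5][n:6][c:4](-c2ccc(-c3ccc(Cl)cc3)o2)[n:9]1>>C[N-:7][N+:9]#[C:4]c1ccc(-c2ccc(Cl)cc2)o1.[N:5]#[N:6]`. The step drawn here, read from left to right, is a loss of dinitrogen from a 2-substituted tetrazole to a nitrile imine. The left side is a single molecule, a five-membered ring of four nitrogens and one carbon, and it carries two groups. N7, which bears a methyl group, is bonded to N5 and N9 in the ring. C4, which bears a furan ring through the furan carbon next to its oxygen, is bonded to N6 and N9. The furan has a second group at its other carbon next to oxygen, a phenyl ring with a chlorine para to the furan. The right side has two molecules. Breaking C4-N6 and N7-N5 opens the ring at two places and frees N5 and N6, the neighbouring pair of ring nitrogens, as dinitrogen, in which N5-N6 is drawn as a triple bond and each of the two atoms has the other as its only partner. Of the five ring atoms, three stand in an open chain in the larger product and two stand in the dinitrogen. That chain has C4-N9 drawn as a triple bond, which is the other multiple bond new to the right side. The left side is drawn with no formal charges. On the right, N7 carries a formal negative charge and N9 a formal positive charge. Geometries, harmonic frequencies and energies are all computed at B3LYP-D3(BJ)/def2-SVP in the gas phase; the class is one in which one molecule becomes two; each reaction energy is the difference between the separate, relaxed molecules of the two sides: what the product side has, less what the reactant side has. In electronic energy the reaction energy is 24.2 kcal/mol, with zero-point energy 19.0 kcal/mol: this step's correction comes to -5.2 kcal/mol. Every vibration keeps some energy even at absolute zero, its zero-point energy; two molecules made from one have fewer vibrations together than the one had. Leaving the class aside and counting all 8,144 computed steps in which one molecule becomes two, none larger than 24 non-hydrogen atoms, the median of the corrections is -3.8 kcal/mol and four in five fall between -5.0 kcal/mol and -2.4 kcal/mol; without a class to go by, the estimate is the electronic reaction energy less 3.8 kcal/mol, give or take 1.4 kcal/mol. The 274 steps counted for this class have their median correction at -5.2 kcal/mol, and four in five of the corrections lie between -5.4 kcal/mol and -4.8 kcal/mol; this step lies inside that range. The finer rule puts the reaction energy with zero-point energy of a further step of the class at its electronic reaction energy less 5.2 kcal/mol, margin 0.4 kcal/mol, as far as that range reaches from the median; it is the correction's spread that the margin measures: how accurate the reaction energy is at this level is another matter. For this step the count of molecules alone leads to 20.4 kcal/mol, the calculation to 19.0 kcal/mol: a gap of 1.4 kcal/mol, inside the count's margin of 1.4 kcal/mol. With the class's median, 24.2 kcal/mol less 5.2 kcal/mol, the estimate for this step, 19.0 kcal/mol, meets the computed value to the tenth; on this step the class's rule is the closer of the two.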